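`Cl[C@H:4]1[CH:7]=[CH:1][CH2:2]1`

Here are the four bonds to follow, C4-C2, C4-C7, C7-C1 and C1-C2, in the reaction `Cl[C@H:4]1[CH:7]=[CH:1][CH2:2]1>>Cl/[CH:4]=[CH:7]/[CH:1]=[CH2:2]`. As drawn, from left to right, this step is an electrocyclic ring opening of a cyclobutene.

What do you start from? A ring of four carbon atoms with one chlorine on it. Go round it by label: C4 is joined to C7, C7 to C1, C1 to C2, and C2 closes the ring at C4. The one double bond of the ring is C7-C1, and the other three ring bonds are single. Which atom carries the chlorine? C4 does, along with one hydrogen. Its four neighbours are all different, and the structure is drawn with a defined configuration there. C7 and C1 bear one hydrogen each, and C2 is a methylene carbon with two hydrogens.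

Which bond is lost? C4-C2 breaks, the single bond between the chlorine-bearing carbon and the methylene carbon, and it is the one bond that breaks. Does a bond form between two atoms that were apart? No: every other change lies along a bond already drawn. C4-C7 rises to a double bond, C1-C2 rises to a double bond, and C7-C1 drops to a single bond. What do you have then? An open chain of four carbon atoms, with two double bonds joined by the single bond C7-C1. The carbon-chlorine bond stands on both sides of the arrow, and C4 now bears the chlorine and one hydrogen on a double bond, drawn with chlorine and C1 on opposite sides of C4-C7. C2 is a methylene end.

Counted from the reactant at its lowest located minimum; in this class one molecule passes through the saddle point; all at B3LYP-D3(BJ)/def2-SVP in the gas phase, the geometries and harmonic frequencies too. The energy that vibrations keep at absolute zero, the zero-point energy, differs between starting point and saddle point: that difference is added. A correction of -1.7 kcal/mol leads from 30.1 kcal/mol in electronic energy to 28.4 kcal/mol with zero-point energy. 208 reactions of the class are counted: their median correction is -1.8 kcal/mol, and four of five run from -2.1 kcal/mol to -1.6 kcal/mol. Taking 1.8 kcal/mol off the electronic barrier of each of these reactions gave the one with zero-point energy to within 0.3 kcal/mol in at least four cases in five: the margin to keep. What the median correction gives here, 28.3 kcal/mol, misses the computed 28.4 kcal/mol by 0.1 kcal/mol: inside the margin.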